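`C1CC[S:5]CC1.C=C[CH2:4][F:6]`

Two methylene groups flank S5. The ring of `C1CCSCC1` is saturated and six-membered. In `C=C[CH2:4][F:6]`, C4 is a methylene carbon too, bonded to F6 and to a vinyl group. Neither molecule carries a formal charge as drawn. The step under discussion is `C1CC[S:5]CC1.C=C[CH2:4][F:6]>>C=C[CH2:4][S+:5]1CCCCC1.[F-:6]`. The step drawn here, read from left to right, is a bimolecular alkylation of a sulfide by an alkyl halide to a sulfonium salt. S5-C4 forms and C4-F6 breaks, which leaves a formal positive charge on S5 beside a fluoride anion.

How high is the saddle point between these two ends? What figure does that height take in each kind of energy that can be quoted for it? And where does the path end? All the barriers discussed below belong to one and the same saddle point, so the differences among them lie in what is counted.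

For what comes next, unless something else is named, an energy here is an electronic energy at ωB97M-V/def2-TZVP on geometries from B3LYP-D3(BJ)/ma-def2-SVP (with p functions on hydrogen) in a conductor-like polarizable continuum model of acetonitrile, and a barrier is counted from the separated molecules; the geometries were optimised in that medium too. The bare electronic energy is the starting point, and in the calculation the saddle point carries a 32.1 kcal/mol barrier in electronic energy above the separated molecules at ωB97M-V/def2-TZVP//B3LYP-D3(BJ)/ma-def2-SVP (with p functions on hydrogen) in a conductor-like polarizable continuum model of acetonitrile. Zero-point energy is the next term to enter, and with it the step has a 31.8 kcal/mol barrier in electronic energy with zero-point energy above the separated molecules at ωB97M-V/def2-TZVP//B3LYP-D3(BJ)/ma-def2-SVP (with p functions on hydrogen) in a conductor-like polarizable continuum model of acetonitrile.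

The enthalpy of activation is the enthalpy of the saddle point minus that of the separated molecules. The computed step has a 32.1 kcal/mol barrier in enthalpy above the separated molecules at ωB97M-V/def2-TZVP//B3LYP-D3(BJ)/ma-def2-SVP (with p functions on hydrogen) in a conductor-like polarizable continuum model of acetonitrile. Going from electronic energy to enthalpy at B3LYP-D3(BJ)/ma-def2-SVP (with p functions on hydrogen) in a conductor-like polarizable continuum model of acetonitrile moves the barrier, counted from the separated molecules, by 0.0 kcal/mol, which counts as about the same.

Free energy comes next, and it brings two choices with it: how the low modes are treated and which standard state applies. With harmonic modes throughout, the step has a 43.0 kcal/mol barrier in free energy (harmonic, 1 atm) above the separated molecules at ωB97M-V/def2-TZVP//B3LYP-D3(BJ)/ma-def2-SVP (with p functions on hydrogen) in a conductor-like polarizable continuum model of acetonitrile. Going from electronic energy to free energy (harmonic, 1 atm) at B3LYP-D3(BJ)/ma-def2-SVP (with p functions on hydrogen) in a conductor-like polarizable continuum model of acetonitrile raises the barrier, counted from the separated molecules, by 10.9 kcal/mol. The treatment of the low modes after Grimme gives a 43.9 kcal/mol barrier in free energy (low modes after Grimme, 1 atm) above the separated molecules at ωB97M-V/def2-TZVP//B3LYP-D3(BJ)/ma-def2-SVP (with p functions on hydrogen) in a conductor-like polarizable continuum model of acetonitrile. Turning to the molar standard state, the harmonic treatment gives a 41.1 kcal/mol barrier in free energy (harmonic, 1 M) above the separated molecules at ωB97M-V/def2-TZVP//B3LYP-D3(BJ)/ma-def2-SVP (with p functions on hydrogen) in a conductor-like polarizable continuum model of acetonitrile. With the low modes after Grimme, that standard state gives a 42.0 kcal/mol barrier in free energy (low modes after Grimme, 1 M) above the separated molecules at ωB97M-V/def2-TZVP//B3LYP-D3(BJ)/ma-def2-SVP (with p functions on hydrogen) in a conductor-like polarizable continuum model of acetonitrile.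

What remains is where the step leads. The path has a 7.1 kcal/mol reaction energy in electronic energy between the minima at the two ends of the path at B3LYP-D3(BJ)/ma-def2-SVP (with p functions on hydrogen) in a conductor-like polarizable continuum model of acetonitrile. It also has a 12.3 kcal/mol reaction energy in electronic energy between the minima at the two ends of the path at ωB97M-V/def2-TZVP//B3LYP-D3(BJ)/ma-def2-SVP (with p functions on hydrogen) in a conductor-like polarizable continuum model of acetonitrile.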